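`COC(OC)[C:5](=[CH2:3])[CH-:6][N+:7]#[C:1]C>>COC(OC)[C:5]1=[CH:6][N:7]=[C:1](C)[CH2:3]1`

`C[C:1]#[N+:7][CH-:6][C:5](Oc1ccccc1)=[CH2:3]>>C[C:1]1=[N:7][CH:6]=[C:5](Oc2ccccc2)[CH2:3]1`

The pair shown is made of two reactions of a single class: each time, from left to right as drawn, a 1,5-electrocyclisation of a C-vinyl nitrile ylide.

Both reactions share one chain of labelled atoms, C3, C5, C6, N7 and C1, and one change along it. On the left-hand side of the dimethoxymethyl member and of the phenoxy member stands an open-chain nitrile ylide: a methylene end C3 is double-bonded to C5, C5 is joined to C6, which carries a formal negative charge, C6 is joined to N7, which carries a formal positive charge, and N7 is triple-bonded to C1, which bears a methyl group. On the right-hand side of each stands a neutral five-membered ring of C1, N7, C6, C5 and C3. The C1-C3 bond is the new bond of the right-hand side, and it closes the ring. C5-C3 drops to a single bond, C6-C5 rises to a double bond, and C1-N7, triple on the left, is a double bond on the right. The drawing shows no bond lost outright. The one changed group sits on C5 on both sides: in the dimethoxymethyl member a carbon bearing two methoxy groups and a hydrogen, in the phenoxy member an oxygen bearing a phenyl ring. C5 is itself an atom whose bonds change, and it stands next to C3, one end of the new bond.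

Reaction energies are ranked with their signs, the more negative being the lower, and not ranked at 1.0 kcal/mol or less apart; the four reaction energies are electronic energies, computed for the gas phase; for both members the reaction energy is taken between the reactant and the product, each at its lowest located minimum, right-hand side less left-hand side; at neither level is a structure relaxed again: reactants and products stand as optimised at B3LYP-D3(BJ)/def2-SVP. The reaction energies at B3LYP/def2-SVP are -40.4 kcal/mol (the dimethoxymethyl member) and -38.0 kcal/mol (the phenoxy member); the difference comes to 2.4 kcal/mol, and the lower value belongs to the dimethoxymethyl member. The dimethoxymethyl member has a reaction energy of -41.1 kcal/mol at B3LYP-D3(BJ)/def2-SVP, the phenoxy member one of -38.9 kcal/mol; the two differ by 2.2 kcal/mol, with the dimethoxymethyl member the lower. Subtracting the dimethoxymethyl member's reaction energy from the phenoxy member's gives the energy of a formal exchange: the phenoxy member's reaction forwards, the dimethoxymethyl member's backwards. Between B3LYP/def2-SVP and B3LYP-D3(BJ)/def2-SVP the shifts in reaction energy are -0.7 kcal/mol for the dimethoxymethyl member, -0.9 kcal/mol for the phenoxy member; that takes the difference from +2.4 kcal/mol to +2.2 kcal/mol: a change of 0.2 kcal/mol. From 108 reactions of this class 121 pairs were formed and counted: the median sizes are 0.9 kcal/mol for the shift of a reaction energy and 0.5 kcal/mol for the change of a difference; in eight pairs out of ten the change stays at 0.9 kcal/mol or less; for the 87 pairs that can be ranked at B3LYP/def2-SVP, the ranking at B3LYP-D3(BJ)/def2-SVP is the same in 78, reversed in none and too close to call in 9; this pair was itself counted for the class. Given a further pair from this class, take the difference at B3LYP-D3(BJ)/def2-SVP to be its value at B3LYP/def2-SVP: within 0.9 kcal/mol of that value eight times out of ten; the lower member stays the lower in 78 of 87 pairs that can be ranked; for a single reaction energy the median shift is 0.9 kcal/mol: above a difference's 0.5 kcal/mol, yet under twice that; the 0.9 kcal/mol reflects how the differences scatter, not how accurate either level is. Carried over unchanged, this pair's difference would be off by 0.2 kcal/mol, within the 0.9 kcal/mol allowed; the ranking is the same both times: the dimethoxymethyl member lies lower at B3LYP/def2-SVP and at B3LYP-D3(BJ)/def2-SVP.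

How often such an estimate holds was counted on some computed cases of the class; for further cases it may hold less often.

The reaction energies are better taken from ωB97M-V/def2-TZVP, which on the same geometries gives -50.1 kcal/mol for the dimethoxymethyl member and -47.1 kcal/mol for the phenoxy member.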